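A: The forecaster thought at once of a ring of four atoms, in which the amide hydrogen would bridge from nitrogen to the neighbouring carbon chain.

B: Let us put the structures down before we go on. The reactant is `C[NH:3][C:4](=O)[CH2:8]C`, and the products are `C[CH3:8]` and `C[N:3]=[C:4]=O`.

A: From the drawing, C8-H3 forms, N3-H3 breaks and C8-C4 breaks. H3, N3, C4 and C8 are the four reacting atoms, and they make up the ring.

B: What did the forecaster make of the cost?

A: The forecaster reasoned that a small ring would give the bridging hydrogen a poor angle between its two partners. It reasoned that the saturated carbon would have nothing ready with which to receive the hydrogen. The forecaster argued that this carbon could turn carbanion-like only as its bond to the carbonyl carbon let go. The two methyl groups were expected to help only slightly. Giving up the amide's own stabilisation should add to the cost, in the forecaster's view. The forecaster concluded that the barrier would be very high.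

B: And the geometry?

A: The hydrogen was expected to sit near the middle between nitrogen and carbon, with both of its bonds stretched. The forecaster judged that the transition state as a whole would be late, because it thought the products would lie above the reactant and the bonding changes would be advanced.

B: Now the saddle point itself. Where do the three bonds stand?

A: The calculation gives C8-H3 at 1.35 Å and N3-H3 at 1.35 Å and C8-C4 at 1.96 Å at the transition state.

B: Lengths alone say nothing of shares. What do bond orders mean here?

A: For all of them, the bond orders are of Wiberg's kind, in the IAO basis and the charges are IAO charges, at B3LYP-D3(BJ)/def2-SVP on the data set's geometries. On the hydrogen's two bonds: N3-H3 stands at 61% of its change in bond order at the transition state, and C8-H3 stands at 37% of its change in bond order.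

B: And the carbon-carbon bond?

A: For that bond, C8-C4 stands at 55% of its change in bond order. Over the whole set, on average the three forming and breaking bonds stand at 51% of their change in bond order.

B: Does the ring carry charge?

A: The calculation gives C8 with a charge of -0.43 e and C4 with a charge of 0.47 e. The bridging atom appears as H3 with a charge of 0.31 e.

B: Then the energies. Under which convention?

A: For the energies, what follows is electronic energy at B3LYP-D3/TZVP in the gas phase wherever nothing else is named, with each barrier counted from the reactant as the data set optimised it on its own. The energies are the RGD1 data set's own, at B3LYP-D3/TZVP; the set assigned the saddle point to this reaction with a trained classifier and reports no path followed from it at a DFT level; bond orders and charges are ours, at B3LYP-D3(BJ)/def2-SVP on the data set's geometries.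

B: How high is the climb?

A: The calculation gives a barrier of 83.7 kcal/mol in electronic energy at B3LYP-D3/TZVP in the gas phase (above the reactant as the data set optimised it on its own).

B: And the two sides against each other?

A: The calculation gives a 14.4 kcal/mol reaction energy in electronic energy at B3LYP-D3/TZVP in the gas phase (between the molecules of the two sides, each as the data set optimised it on its own). For the back reaction it gives a reverse barrier of 69.3 kcal/mol in electronic energy at B3LYP-D3/TZVP in the gas phase (above the separate products, each as the data set optimised it on its own).

B: Now item by item. The barrier?

A: On the barrier: the blind forecast of 79.0 kcal/mol for the barrier in electronic energy at B3LYP-D3/TZVP in the gas phase (above the reactant as the data set optimised it on its own) came out 4.7 kcal/mol too low.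

B: The breaking bond to hydrogen?

A: On N3-H3: the blind forecast of 1.35 Å for N3-H3 at the transition state came out exactly right, which counts as a hit.

B: The forming one?

A: On C8-H3: the forecast of 1.45 Å for C8-H3 came out 0.10 Å too long, which counts as a hit.

B: And the place of the saddle point between the two sides?

A: On that point: the blind forecast that the transition state would be late does not hold: the transition state is central.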